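How high is the barrier of the step `C(O[C@]([NH2+:4]CCC)([O-:5])[C@H]([C@@H](CSC(N(O)C)=O)C(=O)OCC)N)C(F)(F)F.c1ccc[nH:9][c:3]1=[O:8]>>[NH:4]([C@](OCC(F)(F)F)([C@H]([C@H](C(=O)OCC)CSC(=O)N(O)C)N)[OH:5])CCC.[OH:8][c:3]1[n:9]cccc1`, and where does H9 stand between N9 and O5 at the saddle?

The step is a proton relay via 2-pyridone that turns a zwitterionic tetrahedral adduct into the neutral form.

The forecaster could see the structures, the changing bonds, the level, the medium and the question; it could see no number of the calculation. As drawn, the substrate carries a positive charge on N4 and a negative charge on O5, and both atoms are bonded to the same carbon. The pyridone carries H9 on its ring nitrogen N9, and O8 stands on C3, the ring carbon next to N9. O5-H9 and H4-O8 form, while N4-H4 and N9-H9 break. H9 goes from N9 to O5, and H4 goes from N4 to O8.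

The forecaster reasoned that the separated charges of the substrate should be very poorly stabilised in the gas phase. It judged O5 extremely basic even with the trifluoroethoxy group on the same carbon. It judged the ammonium at N4 a good acid. It reasoned that removing the separated charges should release a great deal of energy. It concluded that the transition state should lie close to the reactants. It inferred the height of the barrier from that position. For H9 the forecaster reasoned that the strong basicity of O5 should draw it close to the centre between N9 and O5. The forecaster expected H9 to sit slightly nearer N9 since the transition state should lie close to the reactants.

Next, the energies. Both energies and geometries were taken from OrbMol v2, a neural network potential. Barriers count from the reactant-side minimum, as gas-phase electronic energy; at the start of the path the molecules lie together as a single complex. The step has a reaction energy that comes to -1.1 kcal/mol between the two end minima, the products lying together as one complex. At this level and between these minima, the step releases less energy than the forecaster expected. The transition state gives a barrier of 5.3 kcal/mol. The blind forecast of 2.5 kcal/mol for the barrier turned out 2.8 kcal/mol too low. The barrier is counted from a single conformer and arrangement of the partners, and a lower one is not ruled out.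

Now the geometry, and with it the bonding. GFN2-xTB provided the bond orders, of Wiberg's kind. For the proton H4, the calculation returns N4-H4 measuring 1.04 Å at the reactant end and an N4-H4 distance of 1.11 Å in the transition structure. The same structure shows N4-H4 with a bond order of 0.68. On the pyridone side the computed structure shows H4-O8 of length 1.49 Å in the transition structure and H4-O8 with a bond order of 0.20. The product has H4-O8 measuring 1.00 Å at the product end. On C3 the computed bonding shows O8-C3 with a bond order of 1.40 at the transition state.

The question of H9 comes next. Around this proton the bonding shows N9-H9 with a bond order of 0.33 and O5-H9 with a bond order of 0.53. The nitrogen side has N9-H9 measuring 1.05 Å in the path's first minimum and an N9-H9 distance of 1.39 Å at the saddle point. The forecast of 1.22 Å for N9-H9 was 0.17 Å too short. O5 comes with O5-H9 measuring 0.99 Å at the path's product end and an O5-H9 distance of 1.12 Å at the saddle. The guess of 1.28 Å for O5-H9 turned out 0.16 Å too long. The potential was fitted to ωB97M-V/def2-TZVPD. To agree with DFT on like steps, the energy of the saddle point was lowered by three tenths of a kcal/mol. Zero-point energy is not part of the electronic energies, and a hydrogen moves in this step. A hydrogen bond that is not drawn joins a hydrogen on nitrogen of the substrate to a carbonyl oxygen of the substrate at all three points.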